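`c1cc(C)n[c:1](c1)-[c:10]1nn2CC[CH2:4][c:6]2[c:9]1-[c:5]1[c:2]2c(nc[cH:8]1)ccc(OC(F)(F)F)[cH:7]2`

I start at the C9-C5 bond. That is the part that moves. Here is the whole molecule: `c1cc(C)n[c:1](c1)-[c:10]1nn2CC[CH2:4][c:6]2[c:9]1-[c:5]1[c:2]2c(nc[cH:8]1)ccc(OC(F)(F)F)[cH:7]2` C9 is the central carbon of a pyrazole, and that pyrazole is fused to a saturated five-membered ring. C5 sits on a quinoline that carries a trifluoromethoxy group. A methylpyridine ring hangs on C10. What happens here is a turn around the bond between two aromatic rings, through the plane. Next to the axis, C6 belongs to a fused ring, C10 bears an aryl ring, C8 bears a hydrogen and C2 belongs to a fused ring. I note the method before going on. The origin of both geometries and energies is the neural network potential OrbMol v2.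

The forecaster first weighed the neighbours of C9 and saw that C10 held the methylpyridine ring and C6 the methylene with H4, while the quinoline offered only H8 at C8 and the peri hydrogen H7 pointing back at the pyrazole. In the flat form the forecaster paired the pyridine with H8 and the methylene with H7, judged this the easier passage, with the bulky ring facing the small side, and thought the opposite pairing much worse. Two features seemed to soften the clash: the five-membered ring splayed its substituents outward, and the ring fusion pulled the methylene back from C9 and widened the exocyclic angle. The pyridine, the forecaster reasoned, could also turn out of plane during the passage and present its face to H8, while the central bond stretched and the rings bent a little. The methyl on the pyridine and the trifluoromethoxy group seemed remote, mere spectators. The start was pictured as strongly twisted but not perpendicular, with some attraction between the stacked pyridine and quinoline faces, and the barrier was judged moderate.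

Now I turn to the computed path. Barriers count from the starting minimum, in gas-phase electronic energy. The path climbs over a 14.4 kcal/mol barrier. A single starting conformer stands behind the barrier. The end lies at 0.4 kcal/mol against the start, which counts as level. The guess for the barrier, 12.0 kcal/mol, was 2.4 kcal/mol too low. Next I look at the shape. The twist of one ring against the other reads 6° at the top of the barrier, against about 60° in the starting form and about 65° in the final form. For the twist at the start the guess, 60°, equals what was computed. I follow the atoms through the passage. Going through the plane brings C10 past C8 and C6 past C2. Where C10 passes C8, C1···H8 closes to 2.19 Å at the top of the barrier. On the edge where C6 faces C2, the closest contact at the top of the barrier is H4···H7 at 1.85 Å. I check the angle at C9 next. The angle C6-C9-C5 reads 134° at the top of the barrier, against 124° in the starting form and 127° in the final form. At the top of the barrier the torsion angle C10-C9-C5-C2 comes to 173°. Then I go to the axis itself. C9-C5 is 1.48 Å in the starting form, 1.49 Å at the top of the barrier and 1.47 Å in the final form. I watch the far side of C10 as well. The group joined through C1-C10 turns as well. The potential imitates ωB97M-V with def2-TZVPD. A limit stays on my page. The passage with C10 facing C2 was not computed.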